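The hydrogen member: `O=[C:2]1[CH2:8][CH:7]=[CH:6][CH2:1][O:5]1>>O=[C:2]=[O:5].[CH2:8]=[CH:7][CH:6]=[CH2:1]`. The methyl member: `C[C:7]1=[CH:6][CH2:1][O:5][C:2](=O)[CH2:8]1>>C[C:7]([CH:6]=[CH2:1])=[CH2:8].O=[C:2]=[O:5]`.

The two reactions drawn here belong to one class: read from left to right, each is a retro-hetero-Diels-Alder loss of carbon dioxide from a 3,6-dihydro-2-pyranone to a diene.

The single change between the two structures is on C7: the hydrogen member carries a hydrogen there, the methyl member a methyl group. Each starting molecule is a six-membered ring holding an ester group, with the ring atoms running C2, C8, C7, C6, C1, O5, a carbonyl oxygen on C2 and a double bond between C7 and C6. In both members two ring bonds break, C8-C2 and C1-O5. C8-C7 rises to a double bond, C6-C1 rises to a double bond, O5-C2 rises to a double bond, and C7-C6 drops to a single bond. C7, the atom bearing the changed group, is an end of neither breaking bond; it stands next to C8, an end of C8-C2. The products are carbon dioxide, built from C2 and its two oxygens, and a diene: butadiene from the hydrogen member, isoprene from the methyl member.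

Electronic energy and the gas phase apply to every barrier here; at 1.0 kcal/mol or less a gap counts as too close to call; one set of geometries, from B3LYP-D3(BJ)/def2-SVP, serves both levels; a barrier means, for both members, the height above the reactant at its lowest located minimum.

The hydrogen member's barrier stands at 41.1 kcal/mol and the methyl member's at 39.7 kcal/mol at B3LYP/def2-SVP; the gap is 1.4 kcal/mol, and the lower barrier is the methyl member's.

At B3LYP-D3(BJ)/def2-SVP the calculation gives 40.3 kcal/mol for the hydrogen member and 38.8 kcal/mol for the methyl member, a gap of 1.5 kcal/mol with the methyl member as the lower.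

The hydrogen member's barrier moves by -0.8 kcal/mol from B3LYP/def2-SVP to B3LYP-D3(BJ)/def2-SVP, the methyl member's by -0.9 kcal/mol; the gap, the methyl member's barrier less the hydrogen member's, goes from -1.4 kcal/mol to -1.5 kcal/mol: a move of 0.1 kcal/mol.

Taking the counted pairs of the class together, 387 pairs of 306 reactions, 0.9 kcal/mol is the median size of a barrier's move and 0.4 kcal/mol that of a gap's; eight of ten gaps move by 1.0 kcal/mol or less; counted over the 253 pairs whose gap is called at B3LYP/def2-SVP: the same order at B3LYP-D3(BJ)/def2-SVP in 236, the other order in none, too close to call in 17; this pair is one of those counted.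

When a further pair of the class is taken up, what the gap is at B3LYP/def2-SVP serves as the estimate at B3LYP-D3(BJ)/def2-SVP, and eight of ten stay within 1.0 kcal/mol of that; a barrier by itself moves by 0.9 kcal/mol in the median, at least twice as far as a gap (0.4 kcal/mol); the 1.0 kcal/mol comes from the spread of the gaps' moves and says nothing of the error of either level.

This pair's gap moves by 0.1 kcal/mol, within the allowance of 1.0 kcal/mol; the order of the two holds, with the methyl member the lower at B3LYP/def2-SVP as at B3LYP-D3(BJ)/def2-SVP.

How often such an estimate holds was counted on some computed cases of the class; for further cases it may hold less often.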